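`C[B:4](C)[O:3][C:9](c1ccccc1)=[CH2:1].[CH2:5]=[O:2]>>C[B:4](C)[O:2][CH2:5][CH2:1][C:9](c1ccccc1)=[O:3]`

`COC(OC)[C:9](=[CH2:1])[O:3][B:4](C)C.[CH2:5]=[O:2]>>COC(OC)[C:9]([CH2:1][CH2:5][O:2][B:4](C)C)=[O:3]`

Taken from left to right as drawn, each of the two reactions is an aldol addition of a boron enolate to an aldehyde over a ring of six in which boron passes from the enolate's oxygen to the aldehyde's.

The phenyl member and the dimethoxymethyl member have the same aldehyde on the left-hand side: formaldehyde, with C5 doubly bonded to O2. Beside it, each has a boron enolate, in which the terminal methylene carbon C1 is doubly bonded to C9, and C9 is singly bonded to O3. O3 carries boron B4 with its two methyl groups. The right-hand side of each reaction is one open-chain molecule, a ketone at C9, with a chain that links C9 through C1 and C5 to O2, and with B4 on O2. Two bonds are new on the right-hand side, C1-C5 and B4-O2, and one is gone, O3-B4. C9-O3 rises to a double bond. C1-C9 drops to a single bond, and so does O2-C5. The one changed group stands on C9. In the phenyl member it is a phenyl ring; in the dimethoxymethyl member it is a carbon bearing one hydrogen and two methoxy groups. On the left-hand side and on the right-hand side alike, this group is bonded directly to C9, an atom whose bonds change, and the rest of the group lies further off.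

Both reaction energies are defined alike: the difference between the separate, relaxed molecules of the two sides, with the left-hand side subtracted; neither the kind of energy nor the medium changes: each number is an electronic reaction energy in the gas phase; the same structures, those optimised at B3LYP-D3(BJ)/def2-SVP, are used at both levels; a difference of 1.0 kcal/mol or less is too close to call; above that, the lower reaction energy is the more negative or less positive one.

For the reaction energy at B3LYP-D3(BJ)/def2-SVP the calculation returns -37.1 kcal/mol for the phenyl member and -35.3 kcal/mol for the dimethoxymethyl member; the phenyl member's reaction energy is the lower of the two, by 1.8 kcal/mol.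

The phenyl member has a reaction energy of -31.9 kcal/mol at B3LYP-D3(BJ)/def2-TZVP, the dimethoxymethyl member one of -31.0 kcal/mol; neither is named as the lower, since 0.9 kcal/mol is too close to call.

Subtracting the phenyl member's reaction energy from the dimethoxymethyl member's gives the energy of a formal exchange: the dimethoxymethyl member's reaction forwards, the phenyl member's backwards.

The phenyl member's reaction energy shifts by +5.2 kcal/mol between B3LYP-D3(BJ)/def2-SVP and B3LYP-D3(BJ)/def2-TZVP; the dimethoxymethyl member's shifts by +4.3 kcal/mol: the difference goes from +1.8 kcal/mol to +0.9 kcal/mol, a change of 0.9 kcal/mol.

For 43 counted pairs from 38 reactions of the class, by size, reaction energies shift by 5.2 kcal/mol in the median and differences change by 0.3 kcal/mol; eight in ten differences change by no more than 0.8 kcal/mol; ranking is possible at B3LYP-D3(BJ)/def2-SVP for 29 pairs: at B3LYP-D3(BJ)/def2-TZVP the ranking comes out the same in 26, opposite in none, too close to call in 3; this pair was itself counted for the class.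

For one more pair from the class, estimate the difference at B3LYP-D3(BJ)/def2-TZVP by the one at B3LYP-D3(BJ)/def2-SVP; eight times out of ten the two lie within 0.8 kcal/mol; in 26 of the 29 ranked pairs the lower member stays the same; one reaction energy alone shifts by 5.2 kcal/mol in the median, at least double the 0.3 kcal/mol of a difference; the accuracy of either level is not what these counts test.

Held against that rule, this pair's difference changes by 0.9 kcal/mol, outside the rule's 0.8 kcal/mol; at B3LYP-D3(BJ)/def2-SVP the lower reaction energy belongs to the phenyl member; at B3LYP-D3(BJ)/def2-TZVP the call is too close.

How often such an estimate holds was counted on some computed cases of the class; for further cases it may hold less often.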